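In `COc1cccc([C:7]2=[CH:9][CH2:5][CH:6]=[CH:4][CH2:10]2)c1>>COc1cccc(-[c:7]2[cH:9][cH:5][cH:6][cH:4][cH:10]2)c1.[H][H]`, how do the bonds change, given that H5-H10 has to be made and H5-C5 and C10-H10 have to be broken?

The step drawn here, read from left to right, is a loss of dihydrogen from a cyclohexa-1,4-diene to an arene.

The reactant `COc1cccc([C:7]2=[CH:9][CH2:5][CH:6]=[CH:4][CH2:10]2)c1` consists of a six-membered carbocycle joined by a single bond to a benzene ring. That benzene ring carries a methoxy group meta to the link. Within the carbocycle the atoms run C7, C9, C5, C6, C4, C10 and back to C7. Two double bonds are drawn, C7-C9 and C6-C4, and they are separated by the saturated carbons C5 and C10. C5 and C10 stand opposite each other, with C9 and C7 between them on one side and C6 and C4 on the other. Each of these two carbons carries two hydrogens: C5 carries H5 and an unnamed hydrogen, and C10 carries H10 and an unnamed hydrogen. Neither bears any other substituent. The aryl group stands on C7, which has no hydrogen and is bonded directly to C10, while C9 lies between C7 and C5. C9, C6 and C4 carry one hydrogen each. H5 leaves C5, H10 leaves C10, and these two atoms bond to each other as the separate molecule `[H][H]`. In the same step C5-C9, C5-C6, C7-C10 and C10-C4 gain double-bond character, while C9-C7 and C4-C6 give up part of theirs. What is new in the product `COc1cccc(-[c:7]2[cH:9][cH:5][cH:6][cH:4][cH:10]2)c1` is a second benzene ring, with C5 and C10 each bearing a single hydrogen.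

Barriers from the reactant at its lowest located minimum, in electronic energy, in the gas phase, on geometries optimised at B3LYP-D3(BJ)/def2-SVP. From B3LYP/def2-SVP to B3LYP-D3(BJ)/def2-SVP this step's barrier goes from 48.5 kcal/mol to 46.2 kcal/mol: by -2.3 kcal/mol. Eight of ten of the 73 steps of its class computed alike show a move between -2.5 kcal/mol and -1.8 kcal/mol, with a median of -2.3 kcal/mol: this step lies inside that span. The barrier at B3LYP/def2-SVP with the class's median added came within 0.5 kcal/mol of the barrier at B3LYP-D3(BJ)/def2-SVP in eight of ten or more of these steps: allow for as much on a next step of the class. Tried on this step: 46.2 kcal/mol expected, 46.2 kcal/mol found at B3LYP-D3(BJ)/def2-SVP: off by 0.0 kcal/mol, inside the allowance.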